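`FC(F)(F)[C:8]#[N+:5][O-:9].CC(=O)O[CH:2]=[C:6](C)C>>CC(=O)O[C@@H:2]1[C:8](C(F)(F)F)=[N:5][O:9][C:6]1(C)C`

`FC(F)(F)[C:8]#[N+:5][O-:9].C[C:6](C)=[CH:2]C=O>>C[C:6]1(C)[O:9][N:5]=[C:8](C(F)(F)F)[C@@H:2]1C=O`

Read from left to right, both reactions drawn here are of one class: each is a 1,3-dipolar cycloaddition of a nitrile oxide to an alkene.

One group is swapped between the two alkenes, and it sits on C2: the acetoxy member has an acetoxy group there, bonded through its oxygen, and the formyl member has a formyl group there, bonded through its carbon. The rest of the drawing is shared. C2 also carries one hydrogen, and the other alkene carbon, C6, carries two methyl groups. The alkene of the acetoxy member is an enol ester, and that of the formyl member is an unsaturated aldehyde. The partner in both reactions is one nitrile oxide: C8 holds a trifluoromethyl group and is triple-bonded to N5, and N5 holds O9, with a formal plus charge on N5 and a formal minus charge on O9.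

Two new bonds form, C8-C2 and O9-C6. C2-C6 drops to a single bond, and C8-N5, drawn triple in the nitrile oxide, is drawn double in the product. No drawn bond breaks. The changed group stands directly on C2, an atom that gains a bond, and its own bonds stay as drawn. The products are neutral five-membered rings running C2, C8, N5, O9, C6 and back to C2, and C2 is drawn as a stereocentre in each.

The geometries come from B3LYP-D3(BJ)/def2-SVP for both levels; all barriers here are electronic energies in the gas phase; two barriers that lie 1.0 kcal/mol or less apart count as too close to call; either member's barrier starts from the separated molecules.

For the acetoxy member the barrier at B3LYP-D3(BJ)/def2-SVP is 6.9 kcal/mol, for the formyl member it is 6.9 kcal/mol: the two are the same to the tenth, too close to call.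

At ωB97M-V/def2-TZVP the calculation gives 12.5 kcal/mol for the acetoxy member and 11.1 kcal/mol for the formyl member; the gap is 1.4 kcal/mol, and the lower barrier is the formyl member's.

Between B3LYP-D3(BJ)/def2-SVP and ωB97M-V/def2-TZVP the two barriers move by +5.6 kcal/mol (the acetoxy member) and +4.2 kcal/mol (the formyl member): the gap (the formyl member's barrier less the acetoxy member's) goes from 0.0 kcal/mol to -1.4 kcal/mol and so moves by 1.4 kcal/mol.

Across 781 counted pairs of 884 reactions in this class, a barrier's move has a median size of 4.8 kcal/mol, a gap's move one of 0.3 kcal/mol, and eight of ten gaps move by no more than 0.6 kcal/mol; of the 445 pairs whose gap is called at B3LYP-D3(BJ)/def2-SVP, the order at ωB97M-V/def2-TZVP is the same in 409, the reverse in none and too close to call in 36; the count takes in this pair too.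

When a further pair of the class is taken up, the gap at B3LYP-D3(BJ)/def2-SVP carries over to ωB97M-V/def2-TZVP as it is, within 0.6 kcal/mol in eight cases of ten; the barriers themselves move at least twice as far: 4.8 kcal/mol in the median against 0.3 kcal/mol; none of these numbers says how accurate either level is.

The gap of this pair moves by 1.4 kcal/mol, which lies beyond the 0.6 kcal/mol that covers eight cases of ten; and an order that cannot be called at B3LYP-D3(BJ)/def2-SVP is called at ωB97M-V/def2-TZVP: the lower barrier is the formyl member's.

How often such an estimate holds was counted on some computed cases of the class; for further cases it may hold less often.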